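`C[S@:6]([CH2:4][CH:5]=[CH2:1])=[N:3]C(=O)c1ccccc1`

C1-N3 has to be made and C4-S6 has to be broken in `C[S@:6]([CH2:4][CH:5]=[CH2:1])=[N:3]C(=O)c1ccccc1>>C[S:6][N:3](C(=O)c1ccccc1)[CH2:1][CH:5]=[CH2:4]`. The step drawn here, read from left to right, is a [2,3] rearrangement of an allyl sulfilimine to an N-allyl sulfenamide. The reactant is a sulfilimine: S6 carries a methyl group, the allyl chain through C4, and a double bond to N3, and N3 carries a benzoyl group. S6 is a stereocentre as drawn, with its configuration marked in the drawing. The product is a sulfenamide: S6 has two neighbours, the methyl group and N3, the sulfur-nitrogen link is drawn single, and sulfur carries no stereo mark. N3 has three neighbours: S6, the carbonyl carbon of the benzoyl group, and C1. The allyl chain runs C4, C5, C1, with C4 a methylene bound to S6 in the reactant and C1 the methylene end of the double bond to C5. C1-C5 drops to a single bond, and C5-C4 rises to a double bond. C4 is left as the methylene end of the chain in the product. A solvent model enters by single points alone, on the geometries optimised in the gas phase; barriers are heights above the reactant at its lowest located minimum; all barriers rest on electronic energies from B3LYP-D3(BJ)/def2-SVP. For this step the calculation gives a barrier of 15.5 kcal/mol in a conductor-like polarizable continuum model of acetonitrile and of 15.0 kcal/mol in the SMD (solvation model based on density) continuum model of acetonitrile; the shift with the change of model is -0.5 kcal/mol. In the class as counted, 43 steps, the same change of model shifts the barrier by -0.7 kcal/mol in the median, and by -0.8 kcal/mol to -0.4 kcal/mol in eight of ten; this step belongs to those counted and lies within that span. Should a further step of the class come up, its barrier in the conductor-like model of acetonitrile less 0.7 kcal/mol stands for the one in the SMD model of acetonitrile, the margin being 0.3 kcal/mol (so far does the span reach from its median); the margin takes up the spread of the shift: how near a continuum model comes to a real solvent is another matter. For the step at hand, 15.5 kcal/mol less 0.7 kcal/mol gives 14.8 kcal/mol; the calculation in the SMD model of acetonitrile gives 15.0 kcal/mol, so that 0.2 kcal/mol lies between the two, inside the margin; with nothing taken off the gap would be 0.5 kcal/mol. On the same geometries the more reliable ωB97M-V/def2-TZVP puts this step's gas-phase barrier 10.8 kcal/mol higher than B3LYP-D3(BJ)/def2-SVP does.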